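Which bonds change in the step `C[S@:8](=[O:4])[C@@:5](C)(c1ccc(F)cc1)[CH3:1]>>C[S:8][OH:4].C[C:5](c1ccc(F)cc1)=[CH2:1]`, and how high is its barrier? As drawn, from left to right, this step is a sulfoxide syn elimination. In the reactant `C[S@](=O)C(C)(C)c1ccc(F)cc1`, S8 bears three groups as drawn: a methyl group, the oxygen O4 and the carbon C5, and the drawing specifies its configuration. Next to it, C5 carries no hydrogen: its four neighbours are S8, C1, a second methyl group and a para-fluorophenyl group. C1 is the carbon of a methyl group as well, one of the two on C5, and the two are alike as drawn; the labels single out C1, and the hydrogen that leaves it is called H1. H1 stands on a carbon next to C5, and O4 stands on the sulfur bonded to C5. The fluorine is bonded to the ring para to C5. Five bonds change. H1-C1 breaks and H1-O4 forms, and H1 passes from carbon to oxygen. C5-S8 breaks, and the one molecule of the reactant parts into two. C1-C5 rises to a double bond, and S8-O4 drops to a single bond. The sulfur product is the sulfenic acid `C[S:8][OH:4]`, in which O4 now bears the former H1. The carbon product is the alkene `[CH2:1]=[C:5](C)c1ccc(F)cc1`, in which C1 is the methylene end of the new double bond. The methyl group on S8, the second methyl group on C5 and the para-fluorophenyl group hold their bonds to these atoms in both reactant and products. Gas phase, electronic energies, barriers from the reactant at its lowest located minimum; the geometries come from B3LYP-D3(BJ)/def2-SVP. The barrier of this step: 32.8 kcal/mol at M06-2X/def2-TZVP; 34.3 kcal/mol at ωB97M-V/def2-TZVP; the move, +1.5 kcal/mol. The class's own record, 48 steps computed alike: a median move of +1.6 kcal/mol, eight of ten from +1.1 kcal/mol to +1.8 kcal/mol: this step lies inside that span. For a next step of this class computed alike: add the class's median to the barrier at M06-2X/def2-TZVP and allow for 0.5 kcal/mol: in eight of ten or more of these steps the sum lay that near the barrier at ωB97M-V/def2-TZVP. On this step itself 32.8 kcal/mol with the median added gives 34.4 kcal/mol, 0.1 kcal/mol from the 34.3 kcal/mol at ωB97M-V/def2-TZVP: within that allowance; with nothing added the two barriers lie 1.5 kcal/mol apart; this step is itself among the 48 steps counted.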